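`Fc1ccccc1[C:2]([CH:5]=[C:3]=[O:10])=[O:1].C1C[C:6](=[O:8])C1`

Reading the drawings first. Both reactions start from cyclobutanone, `O=C1CCC1`, and a ketene whose C5 carries an aroyl group: `O=C=CC(=O)c1ccccc1F` in the 2-fluorophenyl member, `O=C=CC(=O)c1cccc([N+](=O)[O-])c1` in the 3-nitrophenyl member. The labels run the same way in both: `Fc1ccccc1[C:2]([CH:5]=[C:3]=[O:10])=[O:1].C1C[C:6](=[O:8])C1>>Fc1ccccc1[C:2]1=[CH:5][C:3](=[O:10])[O:8][C:6]2(CCC2)[O:1]1`. The ketene carbon C3 holds O10 and is joined to C5, C5 is joined to C2, and C2 holds O1 and the aryl ring. The ketone brings C6 and O8. O1-C6 and C3-O8 are the new bonds. C2-C5 rises to a double bond, while O1-C2, C5-C3 and C6-O8 each drop to a single bond.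

The one thing varied is the aryl ring on C2. C2 gains no new bonding partner, but two of its bonds change order, and the ring stands directly on that reacting atom. In the 2-fluorophenyl member the fluorine sits on the ring carbon next to the one bound to C2. In the 3-nitrophenyl member the nitro group sits with one ring carbon between it and the carbon bound to C2.

From the structures alone, the forecaster reasoned that the ketene should act as the acceptor, with O8 attacking C3. Anything draining electron density from that side would be expected to bring the barrier down. The forecaster argued that a nitro group in the meta position would pull strongly through the ring and drain density from C2 and its neighbours. An ortho fluorine was thought to pull less overall, and its position should twist the ring partly out of conjugation. The forecaster expected the 3-nitrophenyl member to have the lower barrier and guessed a size for the gap between the two.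

What follows is electronic energy at ωB97M-V/def2-TZVP on geometries from B3LYP-D3(BJ)/def2-SVP in the gas phase wherever nothing else is named, with each barrier counted from the separated molecules. Which way the pair goes: the blind forecast that the 3-nitrophenyl member would have the lower barrier holds: the barrier in electronic energy above the separated molecules at ωB97M-V/def2-TZVP//B3LYP-D3(BJ)/def2-SVP in the gas phase for the 2-fluorophenyl member, 3.8 kcal/mol, is higher than that for the 3-nitrophenyl member, 2.4 kcal/mol. The blind forecast of 1.5 kcal/mol for the gap by which the 3-nitrophenyl member would lie below the other, both barriers taken in electronic energy above the separated molecules at ωB97M-V/def2-TZVP//B3LYP-D3(BJ)/def2-SVP in the gas phase, came out 0.1 kcal/mol too large, which counts as a hit. Written as a plain difference, the barrier in electronic energy above the separated molecules at ωB97M-V/def2-TZVP//B3LYP-D3(BJ)/def2-SVP in the gas phase of the 2-fluorophenyl member lies 1.4 kcal/mol above that of the 3-nitrophenyl member.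

Now the transition states. The charges are IAO charges and the bond orders are of Wiberg's kind, in the IAO basis, at B3LYP-D3(BJ)/def2-SVP. The transition state is early in both members.

O1 is bonded directly to C2, and O1-C6 is the forming bond on that side of the ketene. C3-O8 forms at the other end, on the ketene carbon. At the transition state of the 3-nitrophenyl member, O1-C6 is less advanced than C3-O8. On how evenly the bonds change, the synchronicity at the transition state of the 3-nitrophenyl member, 0.56, is smaller than that at the transition state of the 2-fluorophenyl member, 0.64. For the four atoms of the two new bonds, the two members are about the same in the mean share of their change in bond order that the two forming bonds have made, the charge on O1, the charge on C3, the charge on C6 and the charge on O8, all at the transition state.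

At the product end of the step, the reaction energy in electronic energy between the separate, relaxed molecules of the two sides at ωB97M-V/def2-TZVP//B3LYP-D3(BJ)/def2-SVP in the gas phase for the 3-nitrophenyl member, -29.0 kcal/mol, and that for the 2-fluorophenyl member, -28.7 kcal/mol, are about the same. Last, the two barriers once more: the barrier in electronic energy above the separated molecules at B3LYP-D3(BJ)/def2-SVP in the gas phase for the 2-fluorophenyl member, -1.6 kcal/mol, is higher than that for the 3-nitrophenyl member, -2.8 kcal/mol.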